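Look at what sits on the reacting atoms in `c1ccc(-[c:8]2[n:4][n:6][cH:10][n:2][n:11]2)nc1.CO[C:9]#[CH:7]>>CO[C:9]1=[CH:7][C@H:10]2[N:6]=[N:4][C@:8]1(c1ccccn1)[N:11]=[N:2]2`. As drawn, from left to right, this step is a Diels-Alder reaction of an azine with an alkyne. What do you find on the four carbons that react? C8 carries a pyridine ring, joined through the pyridine carbon next to the pyridine nitrogen, and C10 carries a hydrogen. On the alkyne, C9 carries a methoxy group through its oxygen, and C7 carries a hydrogen. Where do C8 and C10 stand in the azine? They lie opposite each other in a six-membered ring of two carbons and four nitrogens, which runs C8, N4, N6, C10, N2, N11 and back to C8. Which end of the alkyne goes where? C8-C9 forms and joins the carbon with the methoxy group to the carbon with the pyridine ring; C10-C7 forms and joins the two carbons that carry hydrogen. And the bonds of the azine ring? Around C8, C8-N11 and C8-N4 drop to single bonds; around C10, N2-C10 and N6-C10 drop to single bonds. N11-N2 rises to a double bond, and N4-N6 rises to a double bond. C9-C7, a triple bond in the alkyne, drops to a double bond. What is new in the product? It is a bicyclic cage with C8 and C10 as bridgeheads, linked by three bridges of two atoms each: C9 and C7, N4 and N6, N11 and N2. Both barriers are electronic energies in the gas phase, counted from the separated molecules, on geometries from B3LYP-D3(BJ)/def2-SVP. The barrier of this step: 16.9 kcal/mol at B3LYP/def2-SVP; 7.6 kcal/mol at B3LYP-D3(BJ)/def2-SVP; the move, -9.3 kcal/mol. In its class 182 steps are computed alike, median move -9.1 kcal/mol; eight of ten are found in the span from -10.9 kcal/mol to -7.2 kcal/mol: this step lies inside that span. With the median of the class added, the barrier at B3LYP/def2-SVP met the one at B3LYP-D3(BJ)/def2-SVP within 1.9 kcal/mol in eight of ten or more of the counted steps; the same sum and allowance serve for a next step computed alike. With nothing added this step's barriers at B3LYP/def2-SVP and at B3LYP-D3(BJ)/def2-SVP lie 9.3 kcal/mol apart; adding the median gives 7.8 kcal/mol and leaves 0.2 kcal/mol: within the allowance. The 182 steps counted do not include this step.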